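`COc1ccc([C:10]2=[CH:7][C@H:3]3[O:6][C:8](=O)[C@:11]2(Cl)[CH:1]=[CH:9]3)cc1>>O=[C:8]=[O:6].COc1ccc(-[c:10]2[c:11](Cl)[cH:1][cH:9][cH:3][cH:7]2)cc1`

`CC(C)(C)[C:10]1=[CH:7][C@@H:3]2[O:6][C:8](=O)[C@@:11]1(Cl)[CH:1]=[CH:9]2>>O=[C:8]=[O:6].CC(C)(C)[c:10]1[c:11](Cl)[cH:1][cH:9][cH:3][cH:7]1`

Each of the two reactions drawn here, read from left to right, is a retro-Diels-Alder loss of carbon dioxide from the bicyclic adduct of a 2-pyrone and an alkyne.

The 4-methoxyphenyl member and the tert-butyl member differ in the group on C10, and the remaining atoms are connected alike in both. Each starting molecule has two bridgehead carbons, C3 and C11, linked by three bridges of two atoms each. In one bridge, C7 and C10 are joined by a double bond. In the second, C1 and C9 are joined by a double bond. The third is a cyclic ester: O6 is bonded to C3, and C8, which carries the carbonyl oxygen, is bonded to C11 and O6. C11 also bears a chlorine, and the carbon bridges with C3 and C11 make up a six-membered carbon ring.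

In both members, two bonds break, C11-C8 and C3-O6, and no new bond forms. The changed group stands on C10, which is bonded to C11, so it sits next to an atom that loses a bond. No drawn bond breaks at C10 itself.

C8, O6 and the carbonyl oxygen leave as carbon dioxide. The carbons C1, C3, C7, C9, C10 and C11 remain as a benzene ring, with the chlorine on C11 and the changed group on the neighbouring C10. The 4-methoxyphenyl member ends as two benzene rings joined through C10, and the tert-butyl member as one benzene ring carrying the tert-butyl group.

Either member's barrier starts from the reactant at its lowest located minimum; which barrier is the lower is said only for gaps over 1.0 kcal/mol; the level and the medium stay the same throughout: B3LYP-D3(BJ)/def2-SVP, in the gas phase; both kinds of energy are computed on one set of geometries, optimised at B3LYP-D3(BJ)/def2-SVP, with the harmonic frequencies from there; for the free energies every molecule counts as an ideal gas at 1 atm and 298.15 K. The 4-methoxyphenyl member comes to a barrier of 12.5 kcal/mol in electronic energy, the tert-butyl member to one of 13.6 kcal/mol; the 4-methoxyphenyl member's is the lower by 1.1 kcal/mol. For the 4-methoxyphenyl member the barrier in free energy is 10.9 kcal/mol, for the tert-butyl member it is 11.9 kcal/mol; the gap, 1.0 kcal/mol, is too close to call. Going from electronic energy to free energy, the barrier of the 4-methoxyphenyl member moves by -1.6 kcal/mol, that of the tert-butyl member by -1.7 kcal/mol; with its sign, as the tert-butyl member's barrier less the 4-methoxyphenyl member's, the gap reads +1.1 kcal/mol and then +1.0 kcal/mol: a move of 0.1 kcal/mol. With 329 pairs of 247 reactions of this class counted, the median size of a barrier's move is 1.9 kcal/mol, that of a gap's move 0.2 kcal/mol; 0.4 kcal/mol or less is the move of eight gaps in ten; where the gap is called in electronic energy, in 129 pairs, the order holds in free energy in 103, turns in none and is too close to call in 26; this pair is among those counted. When a further pair of the class is taken up, the estimate of the gap in free energy is the gap in electronic energy, to within 0.4 kcal/mol in eight cases of ten; a single barrier is another matter: its median move, 1.9 kcal/mol, is at least twice the gap's, 0.2 kcal/mol; none of these numbers says how accurate the harmonic treatment is. This pair's gap moves by 0.1 kcal/mol, within the allowance of 0.4 kcal/mol; the pair's order, called in electronic energy, comes too close to call in free energy.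

How often such an estimate holds was counted on some computed cases of the class; for further cases it may hold less often.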